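At the reactant end of the path stands one molecule, `[H]/N=[CH:4]\[CH2:1][C@@H:3](N)[NH:7]O`. Its backbone can be read off as drawn. The imine carbon C4 is bonded to the methylene carbon C1, C1 is bonded to C3, and C3 carries an amino group and the nitrogen N7, which in turn bears a hydroxyl group. C4 and N7 are both in the chain, yet they have no bond to each other.

The products are `N[CH:3]=[CH2:1]` and `[H]/N=[CH:4]\[NH:7]O`. Setting them beside the reactant gives the list of changes. N7-C4 forms. C1-C4 breaks, and C3-N7 breaks as well. C3-C1 rises to a double bond, which leaves the amino group on an alkene. N7 thus moves from C3 to C4, and the chain comes apart into two fragments. The reacting atoms C1, C3, N7 and C4 form a ring of four atoms at the transition state.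

Several things are open. How do the changing bonds stand part of the way up? How high is the top, and where on the path does it lie? Does the carbon-carbon bond give way in step with the other two changes?

Two conventions are needed for the walk along the path. For the energies, barriers are counted from the minimum at the reactant end of the path; unless something else is named they are given in electronic energy, in the gas phase, at B3LYP-D3(BJ)/def2-SVP. For the bonds, by bond order is meant the Wiberg bond order in the IAO basis.

The place to look on the way up is N7, which has one partner to leave and another to reach, and beside it the link from C4 to C1. In the computed path, at 25% of the stretch of the path in which the bonds change the electronic energy at B3LYP-D3(BJ)/def2-SVP in the gas phase is 48.2 kcal/mol above the minimum at the reactant end of the path, with N7-C4 at 1.79 Å (bond order 0.45), C1-C4 at 1.54 Å (0.95), C3-N7 at 1.71 Å (0.72).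

Next comes the height of the top. The calculation finds a barrier of 57.6 kcal/mol in electronic energy above the minimum at the reactant end of the path at B3LYP-D3(BJ)/def2-SVP in the gas phase. Single-point energies on the same geometries give a barrier of 60.5 kcal/mol in electronic energy above the minimum at the reactant end of the path at ωB97M-V/def2-TZVP//B3LYP-D3(BJ)/def2-SVP in the gas phase.

Where does this top lie? On the scale of the bond changes, the transition state comes at 47% of the stretch of the path in which the bonds change. As for its character, judged by how far the bond changes have come, the transition state is central.

Now the question of sequence, with the carbon-carbon bond as the one to watch. Against the new bond, along the path N7-C4 changes before C1-C4. Against the other breaking bond, along the path C1-C4 lags behind C3-N7. The saddle point itself can be asked the same thing, and there at the transition state, N7-C4 is further along than C1-C4.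

Is there a pause anywhere between these changes? For the profile, along the path the bonds change in one stage.

What remains is the product end, where the thing to look at is the two fragments: the distances from C4 to C1 and from C3 to N7, and the bond that now holds N7 on C4. In the optimised path, at 100% of the stretch of the path in which the bonds change the electronic energy at B3LYP-D3(BJ)/def2-SVP in the gas phase is 27.4 kcal/mol above the minimum at the reactant end of the path, with N7-C4 at 1.43 Å (bond order 1.01), C1-C4 at 2.58 Å (0.05), C3-N7 at 2.69 Å (0.01).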